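Student: When these two molecules join into a ring, what happens to the bonds along the way, and how high is the climb?

Let us start at the reactant end, where the two partners are still whole. One is `CC[N+:3](=[CH2:1])[O-:4]`. In it the methylene carbon C1 is drawn with a double bond to N3, N3 carries an ethyl group and a formal positive charge, and O4 carries the formal negative charge. The other is `CC(=O)[C:9]#[CH:8]`, an alkyne whose end C8 bears a hydrogen and whose inner carbon C9 bears the acetyl group. The product is `CC[N:3]1[CH2:1][CH:8]=[C:9](C(C)=O)[O:4]1`, a ring of five atoms as drawn, holding C1, N3, O4, C9 and C8.

Compare the two drawings and the list of changes writes itself. Two bonds form: C1-C8 is a new bond, and O4-C9 is a new bond. C1-N3 drops to a single bond. The triple bond C8-C9 ends as the double bond of the ring. The ends of one partner meet the two alkyne carbons of the other, so the reacting atoms form a ring of five atoms at the transition state.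

That leaves questions the drawings cannot settle. Do the two new bonds change together or one after the other? Where on the path does the transition state lie? How high is the barrier?

To follow the path we need two conventions. For the energies, the level is B3LYP-D3(BJ)/def2-SVP in the gas phase and the energies are given in electronic energy, unless something else is named; a barrier is counted from the complex of the two partners. For the bonds, charges are IAO charges and bond orders are Wiberg bond orders in the IAO basis.

Now walk from the reactant side and look at the two gaps that have to close, carbon to carbon and oxygen to carbon. On the way up, at 25% of the stretch of the path in which the bonds change the electronic energy at B3LYP-D3(BJ)/def2-SVP in the gas phase is 9.6 kcal/mol above the complex of the two partners, with C1-C8 at 2.17 Å (bond order 0.30), O4-C9 at 2.40 Å (0.15).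

Where is the top of the hill? In the calculation the transition state comes at 32% of the stretch of the path in which the bonds change. The height of that top comes out as a 10.3 kcal/mol barrier in electronic energy above the complex of the two partners at B3LYP-D3(BJ)/def2-SVP in the gas phase. On the same geometries, the second method yields a 15.1 kcal/mol barrier in electronic energy above the complex of the two partners at ωB97M-V/def2-TZVP//B3LYP-D3(BJ)/def2-SVP in the gas phase.

Past the top, keep your eye on the same two contacts, and on the oxygen end in particular. Further on, at 76% of the stretch of the path in which the bonds change the electronic energy at B3LYP-D3(BJ)/def2-SVP in the gas phase is 8.9 kcal/mol below the complex of the two partners, with C1-C8 at 1.57 Å (bond order 0.92), O4-C9 at 1.82 Å (0.66).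

You can read each pair of lengths and bond orders for yourself and see what each contact has done between the two places. What remains is your question about the sequence of the two new bonds, and the computed path settles it: along the path C1-C8 changes before O4-C9.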